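The bonds at stake can be read off `COC(=O)[C:6]#[N+:3][N-:2]C.C1C[C:4](=[O:5])C1>>COC(=O)[C:6]1=[N:3][N:2](C)[C:4]2(CCC2)[O:5]1`: C6-O5 and N2-C4 have to be made, and no bond has to be broken outright. As drawn, from left to right, this step is a 1,3-dipolar cycloaddition of a nitrile imine to a carbonyl group.

The nitrile imine is the open-chain molecule, and its reacting atoms are the three-atom chain C6, N3 and N2. C6 is joined to N3 by a triple bond, N3 carries a formal positive charge, and N2 carries a formal negative charge. C6 bears a methyl ester group, attached through the ester's carbonyl carbon, and N2 bears a methyl group. N3 bears no substituent: its only neighbours are C6 and N2. The other molecule is cyclobutanone, a four-membered ring of carbon atoms. C4 is its carbonyl carbon and O5 is the oxygen doubly bonded to C4. The neighbours of C4 in the ring are two methylene groups, and C4 bears no hydrogen.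

Read across the arrow, the two ends of the chain meet the two ends of the carbonyl group: C6 joins O5, and N2 joins C4. C6-N3 drops to a double bond. O5-C4 drops to a single bond. N2-N3 is drawn as a single bond on both sides of the arrow. At the saddle point the reacting atoms C6, N3, N2, C4 and O5 form a ring of five atoms.

The product holds a five-membered ring of one oxygen, two nitrogens and two carbons, running from O5 through C4, N2, N3 and C6 and back to O5. The four-membered ring of the ketone survives intact, and C4 is now a spiro centre shared by the two rings. C4 bears O5, N2 and the two methylene groups. C6 still bears the ester group and now stands between N3 and O5. N2 still bears its methyl group and now stands between N3 and C4. The product carries no formal charges.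

A bond's progress is the share made of its change in Wiberg bond order from end to end of the path; the energies, electronic, in the gas phase, at B3LYP-D3(BJ)/def2-SVP, count from the complex of the two partners. This step's barrier is 16.0 kcal/mol and its reaction energy -38.1 kcal/mol. At the saddle point C6-O5 measures 2.01 Å (bond order 0.27) and N2-C4 measures 2.25 Å (bond order 0.25). On the mean the two forming bonds have come 26% of their way at the saddle point; the 54 steps of its class computed alike show a median of 26%, eight of ten between 25% and 29%: this step lies at that median. Cut in two at their median reaction energy, -42.9 kcal/mol, these steps stand so: the more downhill half has its saddle points at a median of 26%, the other half at 27%: within a point of each other: in this class the two halves do not part; this step is of the less downhill half. Its class beside two others computed alike, in the order of their median reaction energies; each gives that median and the median of how far the bonds have come at the saddle points: this step's class, 54 steps: -42.9 kcal/mol, 26%; a 1,3-dipolar cycloaddition of a sulfine (a thiocarbonyl oxide) to an alkene, 450 steps: -32.0 kcal/mol, 37%; a loss of dinitrogen from a diazirine to a carbene, 54 steps: +2.2 kcal/mol, 37%. A next step of this step's class has 3 points to allow for around the class's median: eight of ten or more of its steps keep within that. At the more reliable ωB97M-V/def2-TZVP the median reaction energy for the 1,3-dipolar cycloaddition of a sulfine to an alkene would be about -28 kcal/mol in place of -32.0 kcal/mol. At ωB97M-V/def2-TZVP the median reaction energy for the loss of dinitrogen from a diazirine to a carbene would be about -3 kcal/mol in place of +2.2 kcal/mol, so over half of the steps counted for it are downhill, not uphill.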